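`CC(C)/[CH:4]=[S+:1]/[O-:7].C[C:5](c1ccco1)=[CH2:9]>>CC(C)[C@H:4]1[S:1][O:7][CH2:9][C@@:5]1(C)c1ccco1`

`CC(C)/[CH:4]=[S+:1]/[O-:7].C[C:5](C1CC1)=[CH2:9]>>CC(C)[C@H:4]1[S:1][O:7][CH2:9][C@@:5]1(C)C1CC1`

The two reactions shown share their class: either one, taken from left to right as drawn, is a 1,3-dipolar cycloaddition of a sulfine (a thiocarbonyl oxide) to an alkene.

One group is swapped between the two drawings: the 2-furyl member has a 2-furyl ring on C5, and the cyclopropyl member has a cyclopropyl ring on that atom. On the left-hand side of each reaction stand two separate molecules. One is the sulfine, with an isopropyl group and a hydrogen on C4, a double bond from C4 to S1, a positive charge on S1, and O7 on S1 with a negative charge. The other is the alkene, with a double bond C5-C9, a methylene end at C9 and, on C5, a methyl group and the swapped group. On the right-hand side of each stands one neutral molecule, a five-membered ring running C4, S1, O7, C9, C5. Two new bonds are there that the left-hand side lacks: C4-C5 and O7-C9. C4-S1 drops to a single bond, and C5-C9 drops to a single bond. The formal charges on S1 and O7 are gone. The swapped group is attached directly to C5 on both sides, and C5 is an atom whose bonds change. On the left it is an alkene carbon; on the right it is a ring carbon bonded to C4 and C9.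

Gas phase and electronic energy are common to the four reaction energies; structures are not part of the comparison: reactants and products are those optimised at B3LYP-D3(BJ)/def2-SVP for both levels; two reaction energies within 1.0 kcal/mol of each other are too close to call; otherwise the more negative one is named as the lower; for both members the reaction energy is taken between the separate, relaxed molecules of the two sides, right-hand side less left-hand side.

At B3LYP-D3(BJ)/def2-SVP the 2-furyl member shows a reaction energy of -37.4 kcal/mol, the cyclopropyl member one of -39.8 kcal/mol; the cyclopropyl member's reaction energy is the lower of the two, by 2.4 kcal/mol.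

Taken at ωB97M-V/def2-TZVP, the reaction energy is -29.9 kcal/mol in the 2-furyl member's case and -31.7 kcal/mol in the cyclopropyl member's: a difference of 1.8 kcal/mol, and the cyclopropyl member lies lower.

The difference, the cyclopropyl member's reaction energy less the 2-furyl member's, is itself a reaction energy: that of a formal exchange, the cyclopropyl member's reaction run forwards and the 2-furyl member's run backwards.

The 2-furyl member's reaction energy shifts by +7.5 kcal/mol between B3LYP-D3(BJ)/def2-SVP and ωB97M-V/def2-TZVP; the cyclopropyl member's shifts by +8.1 kcal/mol; the difference was -2.4 kcal/mol and becomes -1.8 kcal/mol: a change of 0.6 kcal/mol.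

The count for this class covers 480 pairs built from 376 reactions: a reaction energy shifts by 8.2 kcal/mol in the median, a difference by 0.8 kcal/mol (sizes only); eight in ten differences change by 1.7 kcal/mol at most; for the 374 pairs that can be ranked at B3LYP-D3(BJ)/def2-SVP, the ranking at ωB97M-V/def2-TZVP is the same in 318, reversed in 3 and too close to call in 53; this pair was itself counted.

Looking ahead to the next pair of this class, the difference at ωB97M-V/def2-TZVP can be put equal to the one at B3LYP-D3(BJ)/def2-SVP, a rule that is off by 1.7 kcal/mol or less eight times out of ten; of the 374 ranked pairs the ranking survives in 318; for a single reaction energy the median shift is 8.2 kcal/mol, two times the difference's 0.8 kcal/mol or more; what is measured is the change of level, not the error of either level.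

Carried over unchanged, this pair's difference would be off by 0.6 kcal/mol, within the 1.7 kcal/mol allowed; and the cyclopropyl member keeps the lower reaction energy from B3LYP-D3(BJ)/def2-SVP to ωB97M-V/def2-TZVP.

How often such an estimate holds was counted on some computed cases of the class; for further cases it may hold less often.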